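In `[CH2:2]=[O+:8][O-:3].C[C:6](C1CC1)=[CH2:1]>>C[C@@:6]1(C2CC2)[CH2:2][O:8][O:3][CH2:1]1`, the bonds to be made are C2-C6 and O3-C1. As drawn, from left to right, this step is a 1,3-dipolar cycloaddition of a carbonyl oxide to an alkene.

And the bonds to be broken? C2-O8 drops to a single bond, and C6-C1 drops to a single bond; both pairs of atoms stay joined.

What are the two molecules on the left? `[CH2:2]=[O+:8][O-:3]` is a carbonyl oxide: C2 is a methylene end, doubly bonded to O8, which carries the formal positive charge, and O3, singly bonded to O8, carries the formal negative charge. `[CH2:1]=[C:6](C)C1CC1` is an alkene: C1 is its methylene end, and C6, its other carbon, bears a methyl group and a cyclopropyl group.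

What stands on the right? `C[C:6]1(C2CC2)[CH2:2][O:8][O:3][CH2:1]1` is one neutral molecule, with a five-membered ring that runs C6, C2, O8, O3, C1 and closes back on C6.

Electronic energies in the gas phase are used throughout; a reaction energy is the difference between the separate, relaxed molecules of the two sides; the two levels differ in how the energy is computed, not in the structures: the geometries are those of B3LYP-D3(BJ)/def2-SVP. At B3LYP/def2-SVP this step's reaction energy is -59.0 kcal/mol; at B3LYP-D3(BJ)/def2-SVP it is -64.8 kcal/mol, a shift of -5.8 kcal/mol. Over 241 counted steps of this class, the median shift is -5.2 kcal/mol, with eight of ten between -6.5 kcal/mol and -4.5 kcal/mol; among those counted, this step lies inside that span. On a further step of the class, take 5.2 kcal/mol off the value at B3LYP/def2-SVP, and the result estimates that step's reaction energy at B3LYP-D3(BJ)/def2-SVP, with a margin of 1.3 kcal/mol (how far that span reaches from its median); it is the shift's spread that the margin measures: how near either level comes to the true value is another matter. For this step the rule yields -59.0 kcal/mol less 5.2 kcal/mol, that is -64.2 kcal/mol; the calculation at B3LYP-D3(BJ)/def2-SVP has -64.8 kcal/mol; the difference, 0.6 kcal/mol, is inside the margin.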